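`O=[N+]([O-])c1ccc([C:2](=[CH2:4])/[CH:8]=[CH:1]\[CH:6]=[CH:7]/[CH3:9])cc1`

Two bonds stand at the centre of our board, H9-C9 and H9-C4, and we write them beside the reaction they belong to: `O=[N+]([O-])c1ccc([C:2](=[CH2:4])/[CH:8]=[CH:1]\[CH:6]=[CH:7]/[CH3:9])cc1>>O=[N+]([O-])c1ccc(/[C:2]([CH3:4])=[CH:8]/[CH:1]=[CH:6]\[CH:7]=[CH2:9])cc1`. H9-C9 breaks and H9-C4 forms. Let us read the chain from end to end: C4, C2, C8, C1, C6, C7, C9, seven carbons in a row, with the nitrophenyl group on C2. On the left, C9 is a methyl carbon and C4 is a methylene end. Along the chain, C2-C4 drops to a single bond and C8-C2 rises to a double bond. C1-C8 drops to a single bond and C6-C1 rises to a double bond. C7-C6 drops to a single bond and C9-C7 rises to a double bond. Three double bonds stand in the chain on each side. As drawn, from left to right, this step is a [1,7]-sigmatropic hydrogen shift.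

We have two questions on the board. How high is the saddle point between these structures? And how far does that number differ from level to level, for this one saddle point? The saddle point and the minima on both sides were optimised at B3LYP-D3(BJ)/def2-SVP, and each further level we take up is a single point on those geometries. The level is B3LYP-D3(BJ)/def2-SVP in the gas phase and the energies are given in electronic energy, unless something else is named; a barrier is counted from the reactant at its lowest located minimum. For the saddle point, the calculation finds a barrier in electronic energy above the reactant at its lowest located minimum at B3LYP-D3(BJ)/def2-SVP in the gas phase that comes to 19.6 kcal/mol. For the whole step, we write down a reaction energy of -3.9 kcal/mol in electronic energy between the separate, relaxed molecules of the two sides at B3LYP-D3(BJ)/def2-SVP in the gas phase.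

Now we go through the further levels, name by name. What do we get at B3LYP/6-31G(d)? The saddle point comes out with a barrier in electronic energy above the reactant at its lowest located minimum at B3LYP/6-31G(d)//B3LYP-D3(BJ)/def2-SVP in the gas phase that comes to 21.9 kcal/mol. The step itself carries a reaction energy of -5.3 kcal/mol in electronic energy between the separate, relaxed molecules of the two sides at B3LYP/6-31G(d)//B3LYP-D3(BJ)/def2-SVP in the gas phase. Going from B3LYP-D3(BJ)/def2-SVP to B3LYP/6-31G(d)//B3LYP-D3(BJ)/def2-SVP, in electronic energy in the gas phase, raises the barrier, counted from the reactant at its lowest located minimum, by 2.4 kcal/mol.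

What do we get at M06-2X/6-311+G(d,p)? On the board goes a barrier in electronic energy above the reactant at its lowest located minimum at M06-2X/6-311+G(d,p)//B3LYP-D3(BJ)/def2-SVP in the gas phase that comes to 24.0 kcal/mol. For the step, we note a reaction energy of -2.4 kcal/mol in electronic energy between the separate, relaxed molecules of the two sides at M06-2X/6-311+G(d,p)//B3LYP-D3(BJ)/def2-SVP in the gas phase. Going from B3LYP-D3(BJ)/def2-SVP to M06-2X/6-311+G(d,p)//B3LYP-D3(BJ)/def2-SVP, in electronic energy in the gas phase, raises the barrier, counted from the reactant at its lowest located minimum, by 4.4 kcal/mol.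

And at ωB97X-D/def2-TZVP? The calculation arrives at a barrier in electronic energy above the reactant at its lowest located minimum at ωB97X-D/def2-TZVP//B3LYP-D3(BJ)/def2-SVP in the gas phase that comes to 24.0 kcal/mol. The step itself carries a reaction energy of -2.6 kcal/mol in electronic energy between the separate, relaxed molecules of the two sides at ωB97X-D/def2-TZVP//B3LYP-D3(BJ)/def2-SVP in the gas phase. Going from B3LYP-D3(BJ)/def2-SVP to ωB97X-D/def2-TZVP//B3LYP-D3(BJ)/def2-SVP, in electronic energy in the gas phase, raises the barrier, counted from the reactant at its lowest located minimum, by 4.4 kcal/mol.

That leaves ωB97M-V/def2-TZVP on our list. Here we write down a barrier in electronic energy above the reactant at its lowest located minimum at ωB97M-V/def2-TZVP//B3LYP-D3(BJ)/def2-SVP in the gas phase that comes to 26.2 kcal/mol. For the step, we note a reaction energy of -2.2 kcal/mol in electronic energy between the separate, relaxed molecules of the two sides at ωB97M-V/def2-TZVP//B3LYP-D3(BJ)/def2-SVP in the gas phase. Going from B3LYP-D3(BJ)/def2-SVP to ωB97M-V/def2-TZVP//B3LYP-D3(BJ)/def2-SVP, in electronic energy in the gas phase, raises the barrier, counted from the reactant at its lowest located minimum, by 6.7 kcal/mol.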